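`[CH:3]#[N+:6][O-:4].C[C:9](C)=[CH:8]C=O`

What has to happen to the bonds? C3-C8 forms and O4-C9 forms, and these two new bonds join `[CH:3]#[N+:6][O-:4]` to `C[C:9](C)=[CH:8]C=O`. In the drawn structures the triple bond C3-N6 drops to a double bond and the double bond C8-C9 drops to a single bond. The product `C[C:9]1(C)[O:4][N:6]=[CH:3][C@H:8]1C=O` holds C3, N6, O4, C9 and C8 in one ring, with both methyl groups on C9 and the aldehyde group on C8. At the saddle point the reacting atoms form a ring of five atoms, and the aldehyde's carbonyl group is s-trans to the reacting double bond C8-C9.

What has to be known before any energy is quoted? The convention comes before the numbers: barriers are counted from the separated molecules; unless something else is named they are given in electronic energy, in the gas phase, at B3LYP-D3(BJ)/def2-SVP. The saddle point and the minima on both sides were optimised at B3LYP-D3(BJ)/def2-SVP, and every other level named below is a single point on those geometries.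

How high is the barrier at the geometry's own level? The answer is a 10.0 kcal/mol barrier in electronic energy above the separated molecules at B3LYP-D3(BJ)/def2-SVP in the gas phase. What do the other levels return for the same saddle point? One of them yields a 14.0 kcal/mol barrier in electronic energy above the separated molecules at B3LYP/6-31G(d)//B3LYP-D3(BJ)/def2-SVP in the gas phase. Next stands a 16.1 kcal/mol barrier in electronic energy above the separated molecules at B3LYP/def2-SVP//B3LYP-D3(BJ)/def2-SVP in the gas phase. Then comes a 9.9 kcal/mol barrier in electronic energy above the separated molecules at PBE0-D3(BJ)/def2-SVP//B3LYP-D3(BJ)/def2-SVP in the gas phase. The remaining level has a 10.5 kcal/mol barrier in electronic energy above the separated molecules at PBE0-D3(BJ)/def2-TZVP//B3LYP-D3(BJ)/def2-SVP in the gas phase.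

And what lies on the far side of the saddle point? The calculation finds a reaction energy of -37.4 kcal/mol in electronic energy between the separate, relaxed molecules of the two sides at B3LYP-D3(BJ)/def2-SVP in the gas phase. In the same order of levels there is a reaction energy of -36.2 kcal/mol in electronic energy between the separate, relaxed molecules of the two sides at B3LYP/6-31G(d)//B3LYP-D3(BJ)/def2-SVP in the gas phase. After it stands a reaction energy of -31.6 kcal/mol in electronic energy between the separate, relaxed molecules of the two sides at B3LYP/def2-SVP//B3LYP-D3(BJ)/def2-SVP in the gas phase. Then there is a reaction energy of -44.0 kcal/mol in electronic energy between the separate, relaxed molecules of the two sides at PBE0-D3(BJ)/def2-SVP//B3LYP-D3(BJ)/def2-SVP in the gas phase. The list closes with a reaction energy of -43.0 kcal/mol in electronic energy between the separate, relaxed molecules of the two sides at PBE0-D3(BJ)/def2-TZVP//B3LYP-D3(BJ)/def2-SVP in the gas phase.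

How far does each barrier stand from that of the geometry's own level, and which way? In electronic energy in the gas phase, the change from B3LYP-D3(BJ)/def2-SVP to B3LYP/6-31G(d)//B3LYP-D3(BJ)/def2-SVP raises the barrier, counted from the separated molecules, by 4.1 kcal/mol. In electronic energy in the gas phase, the change from B3LYP-D3(BJ)/def2-SVP to B3LYP/def2-SVP//B3LYP-D3(BJ)/def2-SVP raises the barrier, counted from the separated molecules, by 6.2 kcal/mol. In electronic energy in the gas phase, the change from B3LYP-D3(BJ)/def2-SVP to PBE0-D3(BJ)/def2-SVP//B3LYP-D3(BJ)/def2-SVP moves the barrier, counted from the separated molecules, by 0.1 kcal/mol, which counts as about the same. In electronic energy in the gas phase, the change from B3LYP-D3(BJ)/def2-SVP to PBE0-D3(BJ)/def2-TZVP//B3LYP-D3(BJ)/def2-SVP moves the barrier, counted from the separated molecules, by 0.5 kcal/mol, which counts as about the same.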